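The forecaster thought of `Cc1cccc([C:2]#[N+:1][S-:6])c1.Br[C:8]#[CH:3]>>Cc1cccc(-[c:2]2[n:1][s:6][c:8](Br)[cH:3]2)c1` as a reactive dipole meeting an alkyne that its bromine would activate only moderately. As drawn, from left to right, this step is a 1,3-dipolar cycloaddition of a nitrile sulfide to an alkyne. Partner A is `Cc1cccc([C:2]#[N+:1][S-:6])c1`, which bears N1, C2 and S6, and partner B is `[CH:3]#[C:8]Br`, which bears C3 and C8.

Reading the drawing: C2 carries the methyl-bearing aryl ring and a triple bond to N1, N1 carries the formal plus charge, and S6 carries the formal minus charge. In partner B, C8 carries the bromine and C3 carries the hydrogen. Two bonds form, C2-C3 and S6-C8. The product has a five-membered ring with the aryl ring on one carbon and the bromine on another. Its atoms, going round, are C2, N1, S6, C8 and C3.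

The forecaster reasoned that the aryl ring on C2 would lower the reactivity of the dipole slightly by delocalization. The remote methyl group should have only a marginal effect. The bromine on C8 should withdraw inductively and should make C8 the more electrophilic alkyne carbon. The forecaster judged that a halogen would still be a weaker activator than a carbonyl. The forecaster assumed that forming the ring would make the step strongly exothermic. The forecaster concluded that these points would give one figure for the barrier above the complex of the two partners. The forecaster argued that a strongly exothermic step with such a barrier should have an early transition state. Both forming bonds should still be well stretched there relative to their final lengths. The forecaster guessed one length for each forming bond at that point. It reasoned that S6-C8 would stand longer than C2-C3 because of the larger sulfur atom.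

On to the calculation, and to the saddle point itself. The optimised structure has C2-C3 measuring 2.33 Å at the transition state. The forecast of 2.20 Å for C2-C3 is 0.13 Å shorter than the calculated value and counts as a hit. The other forming bond appears there as S6-C8 measuring 2.75 Å. The forecast of 2.50 Å for S6-C8 is 0.25 Å shorter than the calculated value. For scale, the product structure has C2-C3 measuring 1.44 Å at the product end of the path and S6-C8 measuring 1.73 Å.

Bond orders are Wiberg bond orders in the IAO basis and charges are IAO charges, at B3LYP-D3(BJ)/def2-SVP. How far have the bonds come? The saddle point carries a bond order of 0.22 for C2-C3 at the transition state and a bond order of 0.21 for S6-C8. Inside the two partners, the same structure shows a bond order of 2.17 for C2-N1 and a bond order of 2.61 for C3-C8. C2-C3 stands at 18% of its change in bond order, and S6-C8 stands at 16% of its change in bond order. The two forming bonds have made 17% of their change in bond order on average. The structure also has a synchronicity of 0.97 at the transition state. At the transition state, C2-C3 and S6-C8 are about equally far along. The path has a single stage. The blind forecast that the transition state would be early holds: the transition state is early.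

Charge flow across the two partners comes next. Partner A has given up 0.09 e of charge at the transition state, and partner B has taken up 0.09 e of charge at the transition state. At the sulfur end the calculation has S6 with a charge of -0.11 e at the reactant end of the path and S6 with a charge of 0.05 e at the transition state.

That leaves the energies. Unless something else is named, an energy here is an electronic energy at ωB97M-V/def2-TZVP on geometries from B3LYP-D3(BJ)/def2-SVP in the gas phase, and a barrier is counted from the complex of the two partners. Across the step as a whole the calculation has a -84.6 kcal/mol reaction energy in electronic energy between the minima at the two ends of the path at ωB97M-V/def2-TZVP//B3LYP-D3(BJ)/def2-SVP in the gas phase. Deforming the partners is the next item. The electronic distortion energy of partner A at B3LYP-D3(BJ)/def2-SVP in the gas phase, 11.6 kcal/mol, is larger than that of partner B, 8.8 kcal/mol. Between the two distorted partners there is an electronic interaction energy of -12.3 kcal/mol between the two distorted partners at the transition state at B3LYP-D3(BJ)/def2-SVP in the gas phase. The climb from the complex comes last. With the saddle point and the minima on both sides kept as optimised at B3LYP-D3(BJ)/def2-SVP, the barrier in electronic energy above the complex of the two partners in the gas phase comes to 15.3 kcal/mol at B3LYP-D3(BJ)/def2-SVP, 15.7 kcal/mol at B3LYP-D3(BJ)/def2-TZVP, 17.8 kcal/mol at ωB97X-D/def2-SVP, 18.5 kcal/mol at ωB97X-D/def2-TZVP and 17.4 kcal/mol at ωB97M-V/def2-TZVP. The blind forecast of 15.0 kcal/mol for the barrier in electronic energy above the complex of the two partners at ωB97M-V/def2-TZVP//B3LYP-D3(BJ)/def2-SVP in the gas phase lies 2.4 kcal/mol under the calculated value.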